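In `N#Cc1cccc([C:7]#[N+:9][O-:5])c1.CO[C:4]#[CH:6]>>CO[c:4]1[c:7](-c2cccc(C#N)c2)[n:9][o:5][cH:6]1` the bonds to make are C7-C4 and O5-C6. As drawn, from left to right, this step is a 1,3-dipolar cycloaddition of a nitrile oxide to an alkyne. What gives way is bond order in the two triple bonds, C7-N9 and C4-C6, each of which ends up as a ring bond of the product. The nitrile oxide is a benzene ring carrying two groups meta to each other: a cyano group and the chain of C7, N9 and O5, with C7 triple-bonded to N9, a formal plus charge on N9 and a formal minus charge on O5. The alkyne is methoxyacetylene, a carbon-carbon triple bond with a methoxy group on C4 and one hydrogen on C6. The product is a neutral five-membered ring, an isoxazole, in which O5 and N9 are neighbours and the three carbons run C7, C4, C6. Both formal charges are gone. At the new bonds, the aryl-bearing C7 meets the methoxy-bearing C4, and the oxygen O5 meets C6, the carbon with the hydrogen. The aryl ring and the methoxy group end up on neighbouring ring carbons, and C6, bonded to O5, is the one ring carbon that carries a hydrogen. The comparison is of electronic energies in the gas phase; both levels are run on one set of geometries, from B3LYP-D3(BJ)/def2-SVP; by reaction energy is meant the difference between the separate, relaxed molecules of the two sides. This step's reaction energy reads -86.6 kcal/mol at B3LYP-D3(BJ)/def2-SVP and -79.9 kcal/mol at B3LYP-D3(BJ)/def2-TZVP; that is a shift of +6.7 kcal/mol. In this class, with 231 steps counted, the same change of level shifts the reaction energy by +6.5 kcal/mol in the median, by +5.4 kcal/mol to +7.7 kcal/mol in eight of ten; among those counted, this step lies inside that span. On a further step of the class, add 6.5 kcal/mol to its reaction energy at B3LYP-D3(BJ)/def2-SVP to estimate the one at B3LYP-D3(BJ)/def2-TZVP, with a margin of 1.2 kcal/mol (how far that span reaches from its median); such a margin covers the move from one level to the other and says nothing of the error left at the second. On this step: -86.6 kcal/mol plus 6.5 kcal/mol gives -80.1 kcal/mol; the value computed at B3LYP-D3(BJ)/def2-TZVP is -79.9 kcal/mol, a gap of 0.2 kcal/mol, inside the margin.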